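`COC(OC)[C:4]1=[C:1](C)[O:9][C:6](=[O:5])[C:2]1=[O:3]`

The five-membered ring of the reactant carries a dimethoxymethyl group on C4 and a methyl group on C1, and these two carbons share the ring's carbon-carbon double bond. O9 links C1 to C6. C6 bears the carbonyl oxygen O5, C2 bears the carbonyl oxygen O3, and C6 and C2 are bonded to each other. Drawn in full, the reaction is `COC(OC)[C:4]1=[C:1](C)[O:9][C:6](=[O:5])[C:2]1=[O:3]>>COC(OC)[C:4]([C:1](C)=[O:9])=[C:2]=[O:3].[C-:6]#[O+:5]`. The step drawn here, read from left to right, is a loss of carbon monoxide from a furan-2,3-dione to an alpha-oxoketene. Two bonds break, O9-C6 and C6-C2, and both belong to C6, which leaves with O5 as carbon monoxide. In the products O9 is the carbonyl oxygen of the methyl ketone on C1, and C2 is the central carbon of the ketene. O9-C1 rises to a double bond, C2-C4 rises to a double bond, C6-O5 rises to a triple bond, and C4-C1 drops to a single bond.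

From these structures the forecaster reasoned that the step would pass through a single saddle point in one stage. The forecaster judged C6-C2 to be a weak bond between two electron-poor carbonyl carbons. The forecaster reasoned that the electron pair left on C2 would spread into the enone system toward O9 and C1. The forecaster thought that O9-C6 would be stabilised by O5 and would lengthen only after C6-C2 had substantially broken. C6-C2 should therefore change earlier, with O9-C6 following on the downhill side of the same stage. The forecaster reasoned that carbon monoxide and the conjugated ketene would keep the step roughly thermoneutral, so the transition state should sit near the middle of the path. The forecaster judged the step to be thermally accessible, and it guessed a figure for the barrier.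

Energies are given in electronic energy at B3LYP-D3(BJ)/def2-SVP in the gas phase, unless something else is named, and a barrier is counted from the minimum at the reactant end of the path. In what comes next, by bond order is meant the Wiberg bond order in the IAO basis. The bonds to watch on the climb are O9-C6 and C6-C2. 24% into the stretch of the path in which the bonds change, the electronic energy at B3LYP-D3(BJ)/def2-SVP in the gas phase stands at 21.7 kcal/mol above the minimum at the reactant end of the path; O9-C6 is 1.80 Å long (bond order 0.51), C6-C2 is 1.80 Å long (0.66). O9-C6 is thus already well stretched on the climb, against the guess that it would lengthen only after C6-C2 had substantially broken.

Where does the transition state lie? The transition state comes at 52% of the stretch of the path in which the bonds change. The blind forecast that the transition state would be central does not hold: the two breaking bonds have made 72% of their change in bond order at the transition state, on average: by that measure (under 40% early, over 60% late) it is late; where it lies on the way, in per cent of the stretch, is another measure.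

And how do the two breaking bonds stand in sequence? The blind forecast that C6-C2 would change before O9-C6 along the path has the numbers leaning against it: the bond orders on the climb put O9-C6 ahead, though the lead is not wide enough on every measure for a firm call.

The climb to the saddle point comes out as a barrier in electronic energy above the minimum at the reactant end of the path at ωB97M-V/def2-TZVP//B3LYP-D3(BJ)/def2-SVP in the gas phase that comes to 29.6 kcal/mol. The path's own profile has a barrier in electronic energy above the minimum at the reactant end of the path at B3LYP-D3(BJ)/def2-SVP in the gas phase that comes to 29.7 kcal/mol. The blind forecast of 32.0 kcal/mol for the barrier in electronic energy above the minimum at the reactant end of the path at B3LYP-D3(BJ)/def2-SVP in the gas phase lies 2.3 kcal/mol over the calculated value. As for the shape of the profile, the blind forecast that the path would run in one stage holds: the path has a single stage.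

Past the saddle point, the bonds to read again are O9-C6 and C6-C2. 74% into the stretch of the path in which the bonds change, the electronic energy at B3LYP-D3(BJ)/def2-SVP in the gas phase stands at 28.3 kcal/mol above the minimum at the reactant end of the path; O9-C6 is 2.33 Å long (bond order 0.12), C6-C2 is 2.45 Å long (0.12). At 74% of that stretch the path is not yet at its end: the energy there lies 8.1 kcal/mol above the minimum at the product end of the path. The calculation gives a reaction energy of 20.2 kcal/mol in electronic energy between the minima at the two ends of the path at B3LYP-D3(BJ)/def2-SVP in the gas phase. In electronic energy at this level, the step is more uphill than the roughly thermoneutral one that the forecaster expected.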